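`O=C1CC[N+:9](=[CH2:6])[N-:7]1.C[C:8]#[C:2]c1ccccn1`

The bonds to be made are C6-C8 and N7-C2, and you can read them off this reaction: `O=C1CC[N+:9](=[CH2:6])[N-:7]1.C[C:8]#[C:2]c1ccccn1>>C[C:8]1=[C:2](c2ccccn2)[N:7]2C(=O)CC[N:9]2[CH2:6]1`. Two further bonds have to change. On the right, C6-N9 drops to a single bond, and C8-C2, a triple bond on the left, is drawn as a double bond.

Now look at the partners one at a time. In `[CH2:6]=[N+:9]1CCC(=O)[N-:7]1` you have a five-membered ring with a carbonyl group. N9 carries the positive formal charge and holds the methylene carbon C6 by a double bond. N7 is bonded to N9 and to the carbonyl carbon, and it carries the negative formal charge. In `C[C:8]#[C:2]c1ccccn1`, C8 bears the methyl group and C2 bears the pyridine ring.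

What do you get on the right? Read round the new ring and you meet C6, C8, C2, N7 and N9, and then C6 again. The methyl group stays on C8 and the pyridine ring stays on C2. The product as drawn has two five-membered rings sharing the nitrogen-nitrogen bond, and it carries no formal charges.

As drawn, from left to right, this step is a 1,3-dipolar cycloaddition of an azomethine imine to an alkyne.

You need two conventions for the numbers. Unless the sentence names something else, read every energy as electronic energy at B3LYP-D3(BJ)/def2-SVP in the gas phase and every barrier as measured from the complex of the two partners. Also, by bond order is meant the Wiberg bond order in the IAO basis, by charge the IAO charge.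

Now keep your eye on C6-C8 and N7-C2. Once 24% of the stretch of the path in which the bonds change lies behind, the electronic energy at B3LYP-D3(BJ)/def2-SVP in the gas phase has come to 15.2 kcal/mol above the complex of the two partners; C6-C8 measures 2.17 Å (bond order 0.31), N7-C2 measures 2.54 Å (0.14).

Where does the transition state lie? The transition state comes at 29% of the stretch of the path in which the bonds change.

How high is the barrier? The calculation gives a barrier that comes to 15.6 kcal/mol above the complex of the two partners, in electronic energy at B3LYP-D3(BJ)/def2-SVP in the gas phase. Beside it stands a barrier that comes to 18.8 kcal/mol above the complex of the two partners, in electronic energy at ωB97M-V/def2-TZVP//B3LYP-D3(BJ)/def2-SVP in the gas phase.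

Which of the two new bonds has come further at the transition state? C6-C8 is further along than N7-C2 at the transition state.

And how would you class that transition state, early or late? Early or late is judged here by the bond orders: on average the two forming bonds have come 28% of their way at the transition state (early under 40%, late over 60%), which makes it early; the place on the way, in per cent of the stretch, is a second measure.

Do the two new bonds change together or one after the other? Along the path N7-C2 lags behind C6-C8.

At what point of the stretch is each bond half changed? C6-C8 is half changed at 35% of the stretch of the path in which the bonds change, and N7-C2 is half changed at 68% of that stretch.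

The path has a single stage.

Go back to C6-C8 and N7-C2 once more. Once 99% of the stretch of the path in which the bonds change lies behind, the electronic energy at B3LYP-D3(BJ)/def2-SVP in the gas phase has come to 25.3 kcal/mol below the complex of the two partners; C6-C8 measures 1.53 Å (bond order 0.98), N7-C2 measures 1.50 Å (0.97).

From the point at 99% of that stretch the energy has 23.7 kcal/mol yet to fall to the minimum at the product end of the path. For the whole step the calculation finds a -49.0 kcal/mol reaction energy between the minima at the two ends of the path, in electronic energy at B3LYP-D3(BJ)/def2-SVP in the gas phase.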